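I start with the drawing: `C[N+:9](=[CH2:8])[N-:5]C(=O)C(F)(F)F.C1COC([C:3]#[CH:2])O1>>C[N:9]1[CH2:8][CH:2]=[C:3](C2OCCO2)[N:5]1C(=O)C(F)(F)F`. N9 carries a methyl group and the plus charge, and it is double-bonded to C8, a methylene end. N5 carries the minus charge and a carbonyl group, and that carbonyl bears a trifluoromethyl group. In the alkyne, C2 is the terminal carbon with its one hydrogen. C3 carries a five-membered ring with two oxygens, attached through the ring carbon between those oxygens.

As drawn, from left to right, this step is a 1,3-dipolar cycloaddition of an azomethine imine to an alkyne.

I pair up the ends as drawn. Two bonds form: C8-C2 and N5-C3. C8-N9 drops to a single bond. C2-C3 drops to a double bond. The product has a five-membered ring of N9, C8, C2, C3 and N5.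

Now the energy. The saddle point and the minima on both sides were optimised at B3LYP-D3(BJ)/def2-SVP. I take that as my base. Every other level here is a single point on those geometries. How high is the barrier at the base? What does a bigger basis set give with the same density functional? What does another functional give with that bigger basis set? How far does each number lie from the base?

I fix the convention: what follows is electronic energy at B3LYP-D3(BJ)/def2-SVP in the gas phase, with each barrier counted from the complex of the two partners, wherever nothing else is named. For the saddle point, the calculation finds a barrier that comes to 16.5 kcal/mol in electronic energy above the complex of the two partners at B3LYP-D3(BJ)/def2-SVP in the gas phase. Next I keep the same density functional and change the basis set. That single point gives a barrier that comes to 17.2 kcal/mol in electronic energy above the complex of the two partners at B3LYP-D3(BJ)/def2-TZVP//B3LYP-D3(BJ)/def2-SVP in the gas phase. Now I change to the second functional. This single point gives a barrier that comes to 19.9 kcal/mol in electronic energy above the complex of the two partners at M06-2X/def2-TZVP//B3LYP-D3(BJ)/def2-SVP in the gas phase.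

Now the two ends of the path. How far apart do they lie? I begin with a reaction energy of -47.7 kcal/mol in electronic energy between the minima at the two ends of the path at B3LYP-D3(BJ)/def2-SVP in the gas phase. Next comes a reaction energy of -41.9 kcal/mol in electronic energy between the minima at the two ends of the path at B3LYP-D3(BJ)/def2-TZVP//B3LYP-D3(BJ)/def2-SVP in the gas phase. Then I have a reaction energy of -45.8 kcal/mol in electronic energy between the minima at the two ends of the path at M06-2X/def2-TZVP//B3LYP-D3(BJ)/def2-SVP in the gas phase.

Back to the barrier, and to the shifts from my base, in the same order. From B3LYP-D3(BJ)/def2-SVP to B3LYP-D3(BJ)/def2-TZVP//B3LYP-D3(BJ)/def2-SVP the barrier, counted from the complex of the two partners, moves by 0.7 kcal/mol: the two values count as about the same; both barriers are in electronic energy in the gas phase. For the second functional, from B3LYP-D3(BJ)/def2-SVP to M06-2X/def2-TZVP//B3LYP-D3(BJ)/def2-SVP the barrier, counted from the complex of the two partners, rises by 3.4 kcal/mol; both barriers are in electronic energy in the gas phase.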